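The bonds to be made and broken are fixed by `Fc1cc(F)cc([C:4]2=[CH:2][CH2:1][CH:3]=[CH:7][CH2:11]2)c1>>Fc1cc(F)cc(-[c:4]2[cH:2][cH:1][cH:3][cH:7][cH:11]2)c1.[H][H]`: H1-H11 forms, H1-C1 breaks and C11-H11 breaks.

Where do the two departing hydrogens stand on the ring? H1 is bonded to C1 and H11 to C11. Each of these carbons is a methylene carbon of the six-membered ring, and each also bears a hydrogen that stays. Going round the ring from C1, one way runs through C2 and C4 to C11, the other through C3 and C7 to C11. So C1 and C11 stand opposite each other, with two ring atoms between them on either side, and the new H1-H11 bond joins hydrogens from opposite ends of the ring.

What else is attached to this ring? C4 carries a phenyl ring with two fluorine atoms, both meta to the link to C4. C2, C3 and C7 bear one hydrogen each. No bond of the fluorinated ring stands among those that change.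

What becomes of the carbon ring? Its six atoms keep their neighbours, and no carbon-carbon bond forms or breaks. With H1 and H11 gone, each of the six ring carbons has three neighbours. C1-C2, C1-C3, C4-C11 and C11-C7 are single as drawn in the reactant, and they gain double-bond character. C2-C4 and C7-C3 are the two double bonds drawn in the reactant, and in the product they are bonds of a benzene ring. That ring stays joined through C4 to the fluorinated ring, and the two hydrogens leave as a molecule of their own.

How high is the saddle point on this path?

No structure was relaxed in a solvent: each number there rests on single points at the gas-phase geometries and is set against the gas phase; energies are electronic, at B3LYP-D3(BJ)/def2-SVP, the barrier counted from the minimum at the reactant end of the path; 0.5 kcal/mol or less counts as about the same. The calculation finds a barrier of 46.3 kcal/mol in the gas phase.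

In the conductor-like model acetonitrile lowers the barrier by 0.2 kcal/mol and toluene lowers it by 0.1 kcal/mol: both count as about the same as in the gas phase. In SMD acetonitrile leaves the barrier unchanged to the tenth of a kcal/mol and toluene raises it by 0.2 kcal/mol: both count as about the same as in the gas phase. The conductor-like model and SMD lie within 0.5 kcal/mol of each other in the barrier, for each solvent.

The charges are IAO charges. The named atoms are the ring carbons C1, C2, C3, C4, C7 and C11 with the hydrogens H1 and H11: at them H1-H11 forms, H1-C1 and C11-H11 break, C1-C2, C1-C3, C4-C11 and C11-C7 gain double-bond character, and C2-C4 and C7-C3, double as drawn, become bonds of the benzene ring. At the transition state the named atoms bear 0.34 e less charge, signs aside, than at the reactant end of the path. In every 100 steps computed alike whose named atoms bear over 0.10 e less charge, signs aside, at the transition state, acetonitrile in the conductor-like model lowers the barrier in 31, raises it in 31 and leaves it about the same in 38: this step belongs to the 38 with about the same barrier; in SMD acetonitrile leaves this step's barrier about the same.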